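Two bonds have to break in `N#C[C:1]1=[C:9](c2ccc(Cl)cc2)[C@H:2]2O[C@@H:8]1[CH:5]=[CH:6]2>>N#C[c:1]1[c:9](-c2ccc(Cl)cc2)[cH:2]o[cH:8]1.[CH:6]#[CH:5]`: C2-C6 and C8-C5. Nothing has to be made between atoms that start apart. C5 and C6 leave with their hydrogens as `C#C`. In the ring that stays, C2-C9 and C1-C8 each rise to a double bond and C9-C1 drops to a single bond. The cyano group sits on C1, the chlorophenyl group on C9, and the oxygen stays bonded to C2 and C8. What remains is the five-membered ring of `N#Cc1cocc1-c1ccc(Cl)cc1`. As drawn, from left to right, this step is a retro-Diels-Alder loss of an alkyne from a 7-oxanorbornadiene to a furan.

How high is the pass on the way there? And when a chemist quotes one number for it, which kind of energy is that, and counted from where? Throughout, the level is ωB97M-V/def2-TZVP//B3LYP-D3(BJ)/def2-SVP in the gas phase and the energies are given in electronic energy, unless something else is named; a barrier is counted from the reactant at its lowest located minimum.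

Start with the bare number. The calculation gives a barrier of 43.5 kcal/mol in electronic energy above the reactant at its lowest located minimum at ωB97M-V/def2-TZVP//B3LYP-D3(BJ)/def2-SVP in the gas phase. With zero-point energy included, the step shows a barrier of 40.1 kcal/mol in electronic energy with zero-point energy above the reactant at its lowest located minimum at ωB97M-V/def2-TZVP//B3LYP-D3(BJ)/def2-SVP in the gas phase. Turning to enthalpy, the step has a barrier of 40.7 kcal/mol in enthalpy above the reactant at its lowest located minimum at ωB97M-V/def2-TZVP//B3LYP-D3(BJ)/def2-SVP in the gas phase. The free energy from plain harmonic vibrations comes out as a barrier of 39.4 kcal/mol in free energy (harmonic, 1 atm) above the reactant at its lowest located minimum at ωB97M-V/def2-TZVP//B3LYP-D3(BJ)/def2-SVP in the gas phase.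

The treatment of low modes after Grimme gives each vibration an entropy between that of a harmonic oscillator and that of a free rotor, closer to the rotor the softer the vibration, while zero-point energy and enthalpy stay harmonic. On that treatment the step has a barrier of 39.5 kcal/mol in free energy (low modes after Grimme, 1 atm) above the reactant at its lowest located minimum at ωB97M-V/def2-TZVP//B3LYP-D3(BJ)/def2-SVP in the gas phase.

Then comes the standard state. At the other standard state, the harmonic count gives a barrier of 39.4 kcal/mol in free energy (harmonic, 1 M) above the reactant at its lowest located minimum at ωB97M-V/def2-TZVP//B3LYP-D3(BJ)/def2-SVP in the gas phase. The low-mode count there gives a barrier of 39.5 kcal/mol in free energy (low modes after Grimme, 1 M) above the reactant at its lowest located minimum at ωB97M-V/def2-TZVP//B3LYP-D3(BJ)/def2-SVP in the gas phase.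

From where is all this counted? One molecule enters the step, so no complex of two partners comes into the count. The path offers a starting point of its own, and from it the step has a barrier of 43.5 kcal/mol in electronic energy above the minimum at the reactant end of the path at ωB97M-V/def2-TZVP//B3LYP-D3(BJ)/def2-SVP in the gas phase.

Where does the step lead? The step has a 15.3 kcal/mol reaction energy in electronic energy between the minima at the two ends of the path at ωB97M-V/def2-TZVP//B3LYP-D3(BJ)/def2-SVP in the gas phase. The step shows a 13.7 kcal/mol reaction energy in electronic energy between the minima at the two ends of the path at B3LYP-D3(BJ)/def2-SVP in the gas phase.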